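Which bonds are new and which are gone in the step `F[C:9](=[CH2:2])[CH:1]=[O:7].C1CO[CH:3]=[CH:6]C1>>F[C:9]1=[CH:1][O:7][C@@H:3]2OCCC[C@@H:6]2[CH2:2]1`?

The ring of atoms in which the bonds change runs C2, C9, C1, O7, C3, C6 and back to C2, six atoms in all. The step drawn here, read from left to right, is a hetero-Diels-Alder reaction of a heterodiene with an alkene.

The heterodiene is `[CH2:2]=[C:9](F)[CH:1]=[O:7]`, an open chain of four atoms in the order O7, C1, C9, C2. As drawn, it has a carbon-oxygen double bond between C1 and O7, a carbon-carbon double bond between C9 and C2, and the single bond C9-C1 between them. Fluorine stands on C9, C1 is an aldehyde carbon, and C2 is a methylene end. The alkene is `[CH:6]1=[CH:3]OCCC1`, a six-membered ring with one oxygen in it; its double bond is C6-C3, and the ring oxygen is bonded to C3. The product `F[C:9]1=[CH:1][O:7][C@@H:3]2OCCC[C@@H:6]2[CH2:2]1` is a single molecule of two six-membered rings that share C3 and C6, both drawn as stereocentres. The new bonds are C2-C6 and O7-C3, and with O7-C3 the carbon C3 carries two oxygens. C1-O7 drops to a single bond. C2-C9 drops to a single bond. C6-C3 drops to a single bond. C9-C1 rises to a double bond.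

Everything here is at B3LYP-D3(BJ)/def2-SVP in the gas phase, the geometries and harmonic frequencies too; the class is one in which two molecules become one; the two reaction energies told here are taken between the separate, relaxed molecules of the two sides, as the product side's energy less the reactant side's. The electronic reaction energy of this step, -32.2 kcal/mol, becomes -26.9 kcal/mol with zero-point energy: the correction amounts to +5.3 kcal/mol. Every vibration keeps some energy even at absolute zero, its zero-point energy; two molecules end as one, so free motion has turned into further vibrations, and the product side holds more zero-point energy. Over all 22,029 computed steps in which two molecules become one, whatever their class, none larger than 28 non-hydrogen atoms, the corrections have their median at +4.5 kcal/mol; +3.4 kcal/mol to +5.6 kcal/mol holds four in five; where no class is known, add 4.5 kcal/mol to the electronic reaction energy and keep a margin of 1.1 kcal/mol. That count is mostly of cycloadditions, though, and a whole class of any kind can lie outside its margin. For the 174 steps counted in this class alone the correction has a median of +5.3 kcal/mol and spans +4.9 kcal/mol to +6.0 kcal/mol in four cases of five; this step lies inside that range. For a further step of the class: add 5.3 kcal/mol to its electronic reaction energy to obtain the one with zero-point energy; margin 0.7 kcal/mol, as far as that range reaches from the median; both margins are on the correction between the two kinds of energy, neither on the level's own error. For this step the count of molecules alone leads to -27.7 kcal/mol, the calculation to -26.9 kcal/mol: a gap of 0.8 kcal/mol, inside the count's margin of 1.1 kcal/mol. The class's rule on this step: -32.2 kcal/mol plus 5.3 kcal/mol gives -26.9 kcal/mol, which is the computed value to the tenth; here the class's rule comes nearer.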